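A: The forecaster thought at once of a shift in which six atoms trade their bonds around a ring. The starting material is `CS[C:4]([O:1][CH2:5][CH:7]=[CH2:8])=[CH2:6]`, and the product is `CS[C:4](=[O:1])[CH2:6][CH2:8][CH:7]=[CH2:5]`.

B: Read the bonds off for me.

A: C6-C8 forms. O1-C5 breaks. The reacting atoms O1, C4, C6, C8, C7 and C5 form a ring of six atoms at the saddle point, and the shape followed is the boat. C4 carries a methylthio group beside the ether oxygen O1.

B: What did the forecaster make of the boat?

A: The forecaster reasoned that the two three-atom fragments would lie eclipsed in it. It reasoned that the fragments would then repel each other and overlap poorly, so the cost of the climb should go up.

B: And the sulfur group on C4?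

A: The forecaster pictured it as a lone-pair donor that would steady positive character on C4 while the ether bond stretches. It reasoned that the cleavage of O1-C5 would therefore run on while C6-C8 would stay long. The forecaster also thought that the pull toward the thioester carbonyl should help the climb.

B: How did that become a picture of the saddle point?

A: The forecaster expected a stretched O1-C5 and a C6-C8 gap still short of a bond but close enough for bonding. It weighed the cleavage against the lagging bond formation, and it concluded that the saddle point would be neither like the reactant nor like the product. Its guess was a central transition state.

B: Then the geometry. What does the breaking bond look like?

A: The optimised reactant has an O1-C5 distance of 1.42 Å at the reactant end of the path, and the saddle point has an O1-C5 distance of 1.91 Å at the transition state. On that bond, the forecast of 1.95 Å for O1-C5 was 0.04 Å too long, which counts as a hit.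

B: And the new carbon-carbon contact?

A: The calculation finds a C6-C8 distance of 2.52 Å, against a C6-C8 distance of 1.54 Å at the product end of the path. The blind forecast of 2.35 Å for C6-C8 at the transition state was 0.17 Å too short.

B: Lengths are one yardstick. How far have the bonds come electronically?

A: A convention before that: charges are IAO charges and bond orders are Wiberg bond orders in the IAO basis, at B3LYP-D3(BJ)/def2-SVP. The saddle point shows an O1-C5 bond order of 0.45 at the transition state and a C6-C8 bond order of 0.25.

B: As shares of the whole change?

A: O1-C5 has made 53% of its change in bond order, and C6-C8 has made 25% of its change in bond order. In the calculation along the path O1-C5 changes before C6-C8.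

B: Do the four bonds that only change their order move along?

A: The computed structure has a C4-O1 bond order of 1.35 at the transition state and a C5-C7 bond order of 1.35. Beside them stand a C6-C4 bond order of 1.53 and a C7-C8 bond order of 1.60.

B: Does charge shift onto the oxygen?

A: The oxygen carries -0.34 e on O1 at the reactant end of the path and -0.42 e on O1 at the transition state.

B: Is there a halt anywhere along the way?

A: By the computed path, the path runs in one stage, with a synchronicity of 0.64 at the transition state.

B: So where on the path does the saddle point sit?

A: The two forming and breaking bonds have made 39% of their change in bond order on average at the transition state. As to its place on the path, the blind forecast that the transition state would be central does not hold: this is an early transition state.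

B: That leaves the energies. How are they counted?

A: For this case, energies are given in free energy (low modes after Grimme, 1 atm) at ωB97M-V/def2-TZVP//B3LYP-D3(BJ)/def2-SVP in the gas phase, unless something else is named, and a barrier is counted from the minimum at the reactant end of the path.

B: What separates the two ends?

A: The step comes with a -31.4 kcal/mol reaction energy in free energy (low modes after Grimme, 1 atm) between the minima at the two ends of the path at ωB97M-V/def2-TZVP//B3LYP-D3(BJ)/def2-SVP in the gas phase.

B: And how high is the climb through the boat?

A: The boat saddle point stands for a barrier of 27.3 kcal/mol in free energy (low modes after Grimme, 1 atm) above the minimum at the reactant end of the path at ωB97M-V/def2-TZVP//B3LYP-D3(BJ)/def2-SVP in the gas phase. Set against that number, the blind forecast of 31.0 kcal/mol for the barrier in free energy (low modes after Grimme, 1 atm) above the minimum at the reactant end of the path at ωB97M-V/def2-TZVP//B3LYP-D3(BJ)/def2-SVP in the gas phase was 3.7 kcal/mol too high.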